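The ring in which the bonds change runs through six atoms of the reactant chain, and the reaction as drawn lets one trace it: `C/[CH:1]=[CH:9]\[CH2:8][O:2]/[CH:6]=[CH:5]/Oc1ccccc1>>C[C@@H:1]([CH:9]=[CH2:8])[C@H:5](Oc1ccccc1)[CH:6]=[O:2]`.

Which atoms are they? C1 carries the methyl group and is double-bonded to C9. C9 joins C8, a methylene carbon, and C8 is bonded to O2. O2 joins C6, and C6 is double-bonded to C5, which carries the phenoxy group. C1 and C5 stand at the two ends of this chain of six atoms, and the drawn product joins them.

Which bonds change? The new bond C5-C1 forms, and O2-C8 breaks. C6-O2 rises to a double bond, and so does C8-C9. C5-C6 drops to a single bond, and so does C9-C1. The product carries an aldehyde group at C6 and a vinyl group on C1, made of C9 and C8. The methyl group and the phenoxy group keep their places on C1 and C5 on both sides of the arrow, and these two carbons are stereocentres in the product as drawn.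

The step drawn here, read from left to right, is a Claisen-type [3,3]-sigmatropic rearrangement of an allyl vinyl or allyl aryl ether, sulfide or amine.

What shape do the six atoms take at the saddle point? They lie roughly as in the chair form of cyclohexane.

How high is that saddle point? An energy needs its terms: unless something else is named, an energy here is an electronic energy at ωB97M-V/def2-TZVP on geometries from B3LYP-D3(BJ)/def2-SVP in the gas phase and a barrier is counted from the reactant at its lowest located minimum. The step then faces a barrier that comes to 29.4 kcal/mol in electronic energy above the reactant at its lowest located minimum at ωB97M-V/def2-TZVP//B3LYP-D3(BJ)/def2-SVP in the gas phase.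

From where else can the count start? The path of this step begins at a minimum of its own. Counted from there, the calculation finds a barrier that comes to 28.8 kcal/mol in electronic energy above the minimum at the reactant end of the path at ωB97M-V/def2-TZVP//B3LYP-D3(BJ)/def2-SVP in the gas phase.

What happens when the geometries stay and the level changes? The barrier in electronic energy above the reactant at its lowest located minimum in the gas phase, always with the saddle point and the minima on both sides as optimised at B3LYP-D3(BJ)/def2-SVP, comes to 22.3 kcal/mol at B3LYP-D3(BJ)/def2-SVP, 21.1 kcal/mol at B3LYP-D3(BJ)/6-31G(d), 21.5 kcal/mol at B3LYP-D3(BJ)/def2-TZVP, 30.2 kcal/mol at M06-2X/def2-TZVP and 29.4 kcal/mol at ωB97M-V/def2-TZVP.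

How does each of these stand against the level that supplied the geometries? Staying with the same functional, set against B3LYP-D3(BJ)/def2-SVP, B3LYP-D3(BJ)/6-31G(d)//B3LYP-D3(BJ)/def2-SVP lowers the barrier, counted from the reactant at its lowest located minimum, by 1.2 kcal/mol; both barriers are in electronic energy in the gas phase. With the other basis set of that functional, set against B3LYP-D3(BJ)/def2-SVP, B3LYP-D3(BJ)/def2-TZVP//B3LYP-D3(BJ)/def2-SVP moves the barrier, counted from the reactant at its lowest located minimum, by 0.8 kcal/mol: the two values count as about the same; both barriers are in electronic energy in the gas phase. A change of functional brings the next shift: set against B3LYP-D3(BJ)/def2-SVP, M06-2X/def2-TZVP//B3LYP-D3(BJ)/def2-SVP raises the barrier, counted from the reactant at its lowest located minimum, by 7.9 kcal/mol; both barriers are in electronic energy in the gas phase.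

Where does the step lead? The path shows a -16.8 kcal/mol reaction energy in electronic energy between the minima at the two ends of the path at B3LYP-D3(BJ)/def2-SVP in the gas phase. The step has a -18.3 kcal/mol reaction energy in electronic energy between the minima at the two ends of the path at ωB97M-V/def2-TZVP//B3LYP-D3(BJ)/def2-SVP in the gas phase.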